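One bond has to be made in `COC(=O)C[C:9]#[N+:8][N-:4][C:3](OC)=[O:7]>>COC(=O)C[c:9]1[n:8][n:4][c:3](OC)[o:7]1`: C9-O7. Nothing leaves the molecule, and no bond is drawn as broken outright. Among the bonds that shift, C3-O7 drops to a single bond and N4-C3 rises to a double bond. C9-N8 is drawn as a triple bond on the left and as a bond of the ring on the right.

Read the reactant along its chain: an ester group on a methylene, the methylene on C9, and C9 joined to N8. N8 carries the plus charge and N4, its neighbour, the minus charge. N4 is joined to C3, and C3 holds a methoxy group and the double bond to O7. So the chain runs C9, N8, N4, C3, O7, and joining its two ends closes a ring. The product `COC(=O)Cc1nnc(OC)o1` has a five-membered ring, and both charges are gone. The ester group on the methylene and the methoxy group stay where they are drawn.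

As drawn, from left to right, this step is a ring closure of an N-acyl nitrile imine to a 1,3,4-oxadiazole. The ring closes through the carbonyl oxygen of the alkoxycarbonyl group on nitrogen, not through that group's alkoxy oxygen.

A chemist planning this step wants two things from the calculation: the height of the climb and the progress of the new bond along it. Unless the sentence names something else, read every energy as electronic energy at B3LYP-D3(BJ)/def2-SVP in the gas phase and every barrier as measured from the minimum at the reactant end of the path. Charges are IAO charges and bond orders are Wiberg bond orders in the IAO basis.

Start with the gap between C9 and O7: once 25% of the stretch of the path in which the bonds change lies behind, the electronic energy at B3LYP-D3(BJ)/def2-SVP in the gas phase has come to 9.1 kcal/mol above the minimum at the reactant end of the path; C9-O7 measures 2.29 Å (bond order 0.19). Where does the transition state lie? The transition state is reached at 28% of the stretch of the path in which the bonds change. How high is it? The calculation gives a barrier of 9.2 kcal/mol at B3LYP-D3(BJ)/def2-SVP in the gas phase, in electronic energy, above the minimum at the reactant end of the path. Beside that figure stands a barrier of 5.7 kcal/mol at ωB97M-V/def2-TZVP//B3LYP-D3(BJ)/def2-SVP in the gas phase, in electronic energy, above the minimum at the reactant end of the path. Judged by the bonds, is this transition state early or late? Judged by how far the bond change has come at the transition state, 18% (under 40% early, over 60% late), the transition state is early; the per cent of the stretch says where it lies on the way, which is another measure. Along the path the bonds change in one stage.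

At what point on the path is C9-O7 half changed? C9-O7 is half changed at 60% of the stretch of the path in which the bonds change. And where does C9-O7 stand on the far side of the top? Once 77% of the stretch of the path in which the bonds change lies behind, the electronic energy at B3LYP-D3(BJ)/def2-SVP in the gas phase has come to 5.6 kcal/mol below the minimum at the reactant end of the path; C9-O7 measures 1.70 Å (bond order 0.75).

The point at 77% of that stretch is not the path's end: its energy stands 20.1 kcal/mol above the minimum at the product end of the path. For the whole step, the calculation has a -25.7 kcal/mol reaction energy at B3LYP-D3(BJ)/def2-SVP in the gas phase, in electronic energy, between the minima at the two ends of the path. This step's reaction energy is better taken from ωB97M-V/def2-TZVP, which on the same geometries gives -35.7 kcal/mol.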